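How high is the barrier for this step, and how long is the forming bond at its transition state?

Let us take this slowly, and begin with what the forecaster could see. It had the drawn structures and the list of bonds that change, and it had no number from the calculation. You can stand in the same place, so here is the step as drawn: `n1(CC(=O)N2CCC(N(C)C)CC2)[c:2](c(C2CCCCC2)c2ccc(cc12)C(=O)O)[CH:1]=[CH2:8].C[N:6](C)[CH2:3]>>CN(C1CCN(C(Cn2[c:2]([CH:1][CH2:8][CH2:3][N:6](C)C)c(C3CCCCC3)c3ccc(cc32)C(=O)O)=O)CC1)C`.

The drawing shows an attack of a carbon radical at the methylene carbon of a vinyl arene.

Read the left side first. In the substrate, the ring carbon C2 carries the vinyl group, C1 and C8, with the double bond between those two atoms. The ring carbon next to C2 bears a cyclohexyl group, and the ring nitrogen next to C2 bears a side chain with an amide group. The fused benzene ring bears a carboxylic acid group. In the radical, the unpaired electron sits on C3, which is bonded to N6. Now read the right side. C8-C3 is a new bond, C8-C1 becomes a single bond, and the unpaired electron sits on C1.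

From there, the forecaster reasoned that attack at C8 would place the new unpaired electron on C1, where the ring could spread it through C2. A new carbon-carbon sigma bond would replace a pi bond, so the forecaster expected a clearly exothermic step. It reasoned that the transition state should be early, with a long forming bond. The forecaster thought that the lone pair on N6 would make the radical less reactive than a simple alkyl radical, and that this should add a little to the barrier. Giving up part of the weak attraction between the partners should raise the barrier slightly too. From all this the forecaster judged how high the barrier should be and how long C8-C3 should be at the transition state.

Now we can turn to the calculation. Energies are gas-phase electronic energy, counted from the complex of the two partners. Structures and energies are those of the neural network potential OrbMol v2.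

Take the height first: the step has a barrier that comes to 8.9 kcal/mol. The blind forecast of 6.5 kcal/mol for the barrier ended up 2.4 kcal/mol too low. Beside it stands a reaction energy that comes to -21.1 kcal/mol between the path's two minima. The barrier starts from one conformer and arrangement of the partners, and a lower one may exist.

Now the geometry, one picture at a time. The calculation returns a C8-C1 distance of 1.33 Å at the start of the path, a C1-C2 distance of 1.47 Å at the path's reactant end and an N6-C3 distance of 1.37 Å at the path's start. On the other side of the step, the optimised structure shows C8-C3 measuring 1.54 Å at the path's end beside C8-C1 at 1.49 Å at the product end of the path. Next to them stand a C1-C2 distance of 1.37 Å at the product end and an N6-C3 distance of 1.45 Å in the path's last minimum. The structure between these two pictures has a C8-C1 separation of 1.36 Å in the transition structure, a C1-C2 distance of 1.44 Å at the saddle and an N6-C3 distance of 1.37 Å at the saddle point. Then comes the new bond, with a C8-C3 separation of 2.30 Å at the saddle. The forecast of 2.32 Å for C8-C3 lay 0.02 Å too long. The potential imitates ωB97M-V with def2-TZVPD.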